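Begin with the groups on the reacting atoms, in the reaction as drawn: `CC(C)(C)[C@H:8]1[CH:6]=[C:5](C)[O:2]1>>CC(C)(C)/[CH:8]=[CH:6]\[C:5](C)=[O:2]`. On the left, C8 carries a tert-butyl group and one hydrogen, C6 carries one hydrogen, and C5 carries a methyl group. O2 is bonded to both C5 and C8, and C6 links those two carbons, so the four atoms make a four-membered ring with a double bond between C5 and C6. C8 is a stereocentre in this drawing. On the right the ring is gone and the chain is open: C5 is now a ketone carbon with its methyl group still on it, C6 still joins it to C8, and C8 still holds the tert-butyl group. The product has no stereocentre, and the ketone carbon and the tert-butyl group stand cis across the new double bond. No atom joins or leaves, and each hydrogen stays on its carbon, so the two sides are isomers.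

Now the bookkeeping, as on any reaction scheme. O2-C8 breaks, and it is the one bond in the step that is lost outright. O2-C5 rises to a double bond, which gives the ketone. C6-C8 rises to a double bond, which gives the alkene. C5-C6 drops to a single bond. No new bond joins two atoms that were apart in the ring: the three other changes sit on bonds already drawn on the left. So one cut at O2-C8, with the double bond moved along the chain, carries the left side into the right side. What the drawing leaves open is the height of the barrier on the way from ring to chain.

Each number in a solvent rests on single points at the gas-phase geometries, in electronic energy at B3LYP-D3(BJ)/def2-SVP, and is set against the gas phase; the barrier is counted from the minimum at the reactant end of the path; up to 0.5 kcal/mol counts as about the same. For this ring opening the calculation finds a barrier of 28.4 kcal/mol in the gas phase. For acetonitrile, the conductor-like model lowers the barrier by 1.4 kcal/mol; SMD lowers it by 1.1 kcal/mol. For toluene, the conductor-like model lowers the barrier by 0.7 kcal/mol; SMD lowers it by 0.5 kcal/mol: the second counts as about the same as in the gas phase. Acetonitrile leaves the barrier 0.7 kcal/mol below where toluene leaves it, both in the conductor-like model. By charge is meant the IAO charge. The labelled atoms are O2, C5, C6 and C8, the ring atoms of the reactant as drawn, where O2-C8 breaks, O2-C5 and C6-C8 rise to double bonds and C5-C6 drops to a single bond. Signs aside, the labelled atoms bear 0.20 e more charge at the transition state than at the reactant end of the path. Of every 100 steps computed alike whose labelled atoms bear over 0.10 e more charge, signs aside, at the transition state, acetonitrile in the conductor-like model lowers the barrier in 64, leaves it about the same in 21 and raises it in 15: this step is one of the 64 with the lower barrier; in SMD acetonitrile lowers this step's barrier.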